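Which bonds change in the step `O=[N+]([O-])c1cccc(/[CH:7]=[CH:6]/[CH2:8][O:5][C:9](C(Cl)(Cl)Cl)=[NH:4])c1>>O=[N+]([O-])c1cccc([C@@H:7]([NH:4][C:9](C(Cl)(Cl)Cl)=[O:5])[CH:6]=[CH2:8])c1`, what sits at the reacting atoms, how high is its barrier, and what is to be allowed for on a next step of its class?

The bond to be made is N4-C7, and the bond to be broken is O5-C8. The step drawn here, read from left to right, is a [3,3]-sigmatropic rearrangement of an allylic imidate to an amide (the Overman type).

The reactant is an open chain that runs N4, C9, O5, C8, C6, C7. N4 bears one hydrogen and is double-bonded to C9. C9 carries a trichloromethyl group and is single-bonded to O5, the imidate oxygen. O5 stands on the methylene carbon C8, and C8 is joined to C6. C6 and C7 each bear one hydrogen and share a double bond, drawn trans, with C8 on one end and an aryl ring on the other. That ring stands on C7 and carries a nitro group meta to C7.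

In the same step, C9-O5 rises to a double bond and C8-C6 rises to a double bond, while N4-C9 drops to a single bond and C6-C7 drops to a single bond. At the saddle point the reacting atoms form a ring of six atoms, a chair.

The product is an amide: C9 is now its carbonyl carbon, still with the trichloromethyl group, and N4 keeps one hydrogen. C7 is a new stereocentre, drawn as one enantiomer, bearing N4, the aryl ring, one hydrogen and a vinyl group whose methylene end is C8.

Counted from the reactant at its lowest located minimum: electronic energies, gas phase, geometries from B3LYP-D3(BJ)/def2-SVP throughout. This step's barrier reads 30.6 kcal/mol at B3LYP-D3(BJ)/def2-SVP and 35.9 kcal/mol at ωB97M-V/def2-TZVP, a move by +5.3 kcal/mol. That move has a median of +5.6 kcal/mol in its class (122 steps computed alike) and runs from +4.3 kcal/mol to +6.9 kcal/mol in eight of ten: this step lies inside that span. The barrier at B3LYP-D3(BJ)/def2-SVP with the class's median added came within 1.3 kcal/mol of the barrier at ωB97M-V/def2-TZVP in eight of ten or more of these steps: allow for as much on a next step of the class. On this step itself 30.6 kcal/mol with the median added gives 36.2 kcal/mol, 0.3 kcal/mol from the 35.9 kcal/mol at ωB97M-V/def2-TZVP: within that allowance; taken as it is, the barrier at B3LYP-D3(BJ)/def2-SVP misses that at ωB97M-V/def2-TZVP by 5.3 kcal/mol; this step is itself among the 122 steps counted.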